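`C[CH:4](C)[N:1](O)[CH:2]=[O:9]`

C4-O9 has to form and C4-N1 has to break in the reaction `C[CH:4](C)[N:1](O)[CH:2]=[O:9]>>C[CH:4](C)[O:9]/[CH:2]=[N:1]/O`. In this step a carbon-oxygen bond forms, a carbon-nitrogen bond breaks, a carbon-nitrogen single bond becomes a double bond and a carbon-oxygen double bond becomes a single bond; the steps of its class, steps that start from one molecule, taken from two public data sets and computed anew, all share this pattern of bonds between the same elements. The class takes in which changing bonds share an atom and leaves out all else in a structure; in size the members go up to 10 non-hydrogen atoms. The reactant is a formamide in which the nitrogen N1 carries three groups: a hydroxy group, the formyl carbon C2 and an isopropyl group attached through its methine carbon C4. C4 bears two methyl groups and one hydrogen, while C2 bears one hydrogen and is doubly bonded to O9. N1 and O9 are the two ends of a three-atom chain with C2 in the middle, and no atom of the molecule carries a formal charge. The step turns this single molecule into an isomer: the isopropyl group passes from one end of that chain to the other, and C4 exchanges N1 for O9 as its bonding partner. At the saddle point the reacting atoms C4, N1, C2 and O9 form a ring of four atoms. In the product C4-O9 is the new bond, which makes an isopropoxy group on C2. N1-C2 rises to a double bond and C2-O9 drops to a single bond, and N1 now bears the hydroxy group as its one substituent beside C2. The drawing sets the isopropoxy and hydroxy groups on opposite sides of the new double bond. Counted from the minimum at the reactant end of the path: electronic energies, gas phase, geometries from B3LYP-D3(BJ)/def2-SVP throughout. 63.6 kcal/mol at B3LYP/def2-SVP, 64.0 kcal/mol at B3LYP-D3(BJ)/def2-SVP: this step's barrier moves by +0.4 kcal/mol between the two. The 122 steps of its class computed alike show +0.3 kcal/mol in the median for that change, eight of ten between -0.5 kcal/mol and +1.0 kcal/mol: this step lies inside that span. In the median the class hardly moves, by +0.3 kcal/mol: what matters is the allowance; the barrier at B3LYP-D3(BJ)/def2-SVP of a next step computed alike is estimated by its barrier at B3LYP/def2-SVP with the class's median added, give or take 0.8 kcal/mol: it held in eight of ten or more of these steps. This step's own barriers, 63.6 kcal/mol at B3LYP/def2-SVP and 64.0 kcal/mol at B3LYP-D3(BJ)/def2-SVP, differ by 0.4 kcal/mol; adding the median gives 63.9 kcal/mol and leaves 0.1 kcal/mol: within the allowance. The 122 steps counted include this step.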